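`O[C@@H:6]1[CH2:8][C@H:9](O)[CH2:7]1`

Take the structures as drawn, and you see a hydroxyl group on C6, a second hydroxyl group on C9, and a methylene group at C7 and at C8, each bonded to both of those carbons: `O[C@@H:6]1[CH2:8][C@H:9](O)[CH2:7]1>>O[CH:6]=[CH2:7].O[CH:9]=[CH2:8]`. This step is classed by the bonds that change in it: two carbon-carbon bonds break and two carbon-carbon single bonds become double bonds; the other members are steps that start from one molecule, taken from two public data sets and computed anew, that share this pattern. The sorting looks at the changing bonds and at which of them share an atom, at nothing beyond in the molecule; the members hold up to 10 non-hydrogen atoms.

What are you looking at on the left? One molecule, a ring of four carbon atoms. Walk round it and you meet C6, C8, C9, C7, and then C6 again. C6 and C9 share no bond, and neither do C7 and C8. Each of C6 and C9 bears one hydrogen beside its hydroxyl group, and each of C7 and C8 bears two hydrogens. Which bonds are lost? C9-C7 breaks, and C8-C6 breaks. Those two lie opposite each other in the ring, and with both gone the four carbons part into two pairs, C6 with C7 and C9 with C8. At the saddle point, C6, C7, C8 and C9 form a ring of four atoms. And what is new on the right? C9-C8 rises to a double bond, C6-C7 rises to a double bond, and you have two separate molecules of one and the same structure, each with a hydroxyl-bearing carbon double-bonded to a methylene end.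

In this class one molecule passes through the saddle point; level, geometries and harmonic frequencies: B3LYP-D3(BJ)/def2-SVP, gas phase; both barriers count from the minimum at the reactant end of the path. A barrier with zero-point energy is the electronic barrier plus the change in the energy that vibrations retain at absolute zero. For this step the calculation gives 77.5 kcal/mol in electronic energy and 73.7 kcal/mol with zero-point energy: its correction is -3.8 kcal/mol. In the 63 steps counted for this class the median correction is -3.1 kcal/mol, four in five from -4.4 kcal/mol to -2.0 kcal/mol; this step's correction lies inside that range. On a further step of the class take 3.1 kcal/mol off the electronic barrier and keep a margin of 1.3 kcal/mol: that held in at least four of five counted steps. Tried on this step: 77.5 kcal/mol with 3.1 kcal/mol taken off comes to 74.4 kcal/mol; the calculation gives 73.7 kcal/mol: 0.7 kcal/mol off, inside the margin.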